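Here are the bonds we have to make and break, up on the board as `N#Cc1ccc([C:1]#[N+:7][N-:3][CH:9]=[CH2:5])cc1>>N#Cc1ccc([C:1]2=[N:7][N:3]=[CH:9][CH2:5]2)cc1`. C1-C5 forms, and it is the one new bond in the drawing. Nothing is cut outright. C9-C5 drops to a single bond, N3-C9 rises to a double bond, and C1-N7, drawn triple on the left, is drawn double on the right. The formal charges on N7 and N3 are gone from the drawing on the right. The product carries a new ring of five members. The benzene ring with its cyano group stays attached to C1 throughout. As drawn, from left to right, this step is a 1,5-electrocyclisation of an N-vinyl nitrile imine.

So what do we want to know? How high is the saddle point between these two structures? When somebody quotes the barrier of this step, which number do they mean? How far does that number move as we change the kind of energy, and from where is it counted? We take these one at a time, and we need a convention on the board before any figure goes up. Unless something else is named, an energy here is an electronic energy at ωB97M-V/def2-TZVP on geometries from B3LYP-D3(BJ)/def2-SVP in the gas phase, and a barrier is counted from the reactant at its lowest located minimum.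

We start from the bare electronic energy, where the calculation places the saddle point at a 13.7 kcal/mol barrier in electronic energy above the reactant at its lowest located minimum at ωB97M-V/def2-TZVP//B3LYP-D3(BJ)/def2-SVP in the gas phase. Now we bring in the vibrations at their zero-point level. The next entry on our board is a 13.0 kcal/mol barrier in electronic energy with zero-point energy above the reactant at its lowest located minimum at ωB97M-V/def2-TZVP//B3LYP-D3(BJ)/def2-SVP in the gas phase.

Enthalpy is the next kind of energy to consider. The enthalpy of activation is the heat that has to go in at constant pressure to take the reactant to the saddle point. For this step we write down a 12.3 kcal/mol barrier in enthalpy above the reactant at its lowest located minimum at ωB97M-V/def2-TZVP//B3LYP-D3(BJ)/def2-SVP in the gas phase. Put as a shift, going from electronic energy to enthalpy at B3LYP-D3(BJ)/def2-SVP in the gas phase lowers the barrier, counted from the reactant at its lowest located minimum, by 1.4 kcal/mol.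

Free energy comes next, and we begin with the harmonic treatment of the vibrations, which gives a 14.4 kcal/mol barrier in free energy (harmonic, 1 atm) above the reactant at its lowest located minimum at ωB97M-V/def2-TZVP//B3LYP-D3(BJ)/def2-SVP in the gas phase. Then we take up the low modes, and with the treatment after Grimme we have a 14.0 kcal/mol barrier in free energy (low modes after Grimme, 1 atm) above the reactant at its lowest located minimum at ωB97M-V/def2-TZVP//B3LYP-D3(BJ)/def2-SVP in the gas phase. The final change of this kind is the standard state. On the harmonic side we now write a 14.4 kcal/mol barrier in free energy (harmonic, 1 M) above the reactant at its lowest located minimum at ωB97M-V/def2-TZVP//B3LYP-D3(BJ)/def2-SVP in the gas phase. With the low modes after Grimme we write a 14.0 kcal/mol barrier in free energy (low modes after Grimme, 1 M) above the reactant at its lowest located minimum at ωB97M-V/def2-TZVP//B3LYP-D3(BJ)/def2-SVP in the gas phase.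

Where does the count start? We have a single molecule here, so the question of separated partners and their complex falls away. The minimum at the reactant end of the path is a starting point of its own, and from there the calculation has a 13.7 kcal/mol barrier in electronic energy above the minimum at the reactant end of the path at ωB97M-V/def2-TZVP//B3LYP-D3(BJ)/def2-SVP in the gas phase.

Where does the step lead? We first write a reaction energy in electronic energy between the minima at the two ends of the path at B3LYP-D3(BJ)/def2-SVP in the gas phase that comes to -37.8 kcal/mol. We close on a reaction energy in electronic energy between the minima at the two ends of the path at ωB97M-V/def2-TZVP//B3LYP-D3(BJ)/def2-SVP in the gas phase that comes to -50.6 kcal/mol.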